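`O=[C:4]([CH:8]=[N+:2]=[N-:7])[CH2:3]Cc1ccc(F)cc1`

The diazo group sits on C8, with C4, a ketone carbon, right next to it, and on the other side of C4 stands C3, a methylene that leads through a second methylene to a para-fluorophenyl ring: `O=[C:4]([CH:8]=[N+:2]=[N-:7])[CH2:3]Cc1ccc(F)cc1>>[N:7]#[N:2].O=[C:4]=[CH:8][CH2:3]Cc1ccc(F)cc1`. As drawn, from left to right, this step is a Wolff rearrangement. The left side is a single molecule, a diazo ketone, with a formal plus charge on N2 and a formal minus charge on N7. There, C8 carries one hydrogen besides N2 and C4, C3 carries two hydrogens, and C4 has three neighbours: the oxygen, C3 and C8. The right side has two separate molecules: dinitrogen, made up of N2 and N7, and a ketene. C8-N2 breaks, and dinitrogen stands as a molecule of its own. C3-C4 breaks as well, and C3-C8 forms as a new bond. C4-C8, drawn single on the left, rises to a double bond, and N2-N7, drawn double on the left, is triple on the right. In the ketene, C4 has two neighbours, the oxygen and C8, with a double bond to each, and C8 is bonded to C4, C3 and its hydrogen. Each reaction energy is taken between the separate, relaxed molecules of the two sides; only the level of the energy changes: the geometries are those of B3LYP-D3(BJ)/def2-SVP; all energies are electronic energies in the gas phase. This step's reaction energy reads -30.5 kcal/mol at M06-2X/def2-TZVP and -31.8 kcal/mol at ωB97M-V/def2-TZVP: a shift of -1.3 kcal/mol. For this class (110 counted steps), the shift has its median at -1.4 kcal/mol; -1.6 kcal/mol to -1.2 kcal/mol holds eight of ten; among those counted, this step lies inside that span. With a further step of this class in hand, take 1.4 kcal/mol off the value at M06-2X/def2-TZVP, and the result estimates its reaction energy at ωB97M-V/def2-TZVP, give or take 0.2 kcal/mol (how far the span above reaches from its median); such a margin covers the move from one level to the other and says nothing of the error left at the second. On this step: -30.5 kcal/mol less 1.4 kcal/mol gives -31.9 kcal/mol, where ωB97M-V/def2-TZVP gives -31.8 kcal/mol, 0.1 kcal/mol away, inside the margin.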